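`Br[c:7]1o[cH:1][cH:3][cH:6]1.O=C1C=CC(=O)[CH:2]=[C:9]1F`

Let us start with the bonds. C7-C2 forms and C1-C9 forms, and these are the two new bonds between the molecules. On the furan side, C7-C6 drops to a single bond, C3-C1 drops to a single bond, and C6-C3 rises to a double bond. On the quinone side, C2-C9 drops to a single bond. We write the two reactants as `Br[c:7]1o[cH:1][cH:3][cH:6]1` and `O=C1C=CC(=O)[CH:2]=[C:9]1F`, and the adduct as `O=C1C=CC(=O)[C@H:2]2[C@@:7]3(Br)O[C@H:1]([CH:3]=[CH:6]3)[C@@:9]12F`. C7 carries the bromine and C9 carries the fluorine, and in the product each of them ends up bonded to four non-hydrogen neighbours. At the saddle point the reacting atoms form a ring of six atoms, and the approach is exo.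

The saddle point and the minima on both sides were optimised at B3LYP-D3(BJ)/def2-SVP in the gas phase. Every other level we look at is a single point on those structures. What do we want to know? How high is the barrier, and by how much does the number differ when the level is changed?

We need a convention before any energy goes on the board: energies are given in electronic energy at B3LYP-D3(BJ)/def2-SVP in the gas phase, unless something else is named, and a barrier is counted from the separated molecules.

We take the shifts before the barriers, one level after another. To begin, going from B3LYP-D3(BJ)/def2-SVP to PBE0-D3(BJ)/def2-TZVP//B3LYP-D3(BJ)/def2-SVP, in electronic energy in the gas phase, moves the barrier, counted from the separated molecules, by 0.2 kcal/mol, which counts as about the same. Next, going from B3LYP-D3(BJ)/def2-SVP to ωB97M-V/def2-TZVP//B3LYP-D3(BJ)/def2-SVP, in electronic energy in the gas phase, raises the barrier, counted from the separated molecules, by 3.2 kcal/mol. Then come two levels that share a functional and differ in basis set. For one of them, going from B3LYP-D3(BJ)/def2-SVP to ωB97X-D/def2-SVP//B3LYP-D3(BJ)/def2-SVP, in electronic energy in the gas phase, raises the barrier, counted from the separated molecules, by 2.5 kcal/mol. For its partner, going from B3LYP-D3(BJ)/def2-SVP to ωB97X-D/def2-TZVP//B3LYP-D3(BJ)/def2-SVP, in electronic energy in the gas phase, raises the barrier, counted from the separated molecules, by 7.2 kcal/mol.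

Now the barriers themselves, in the same order. Written out side by side, the barrier in electronic energy above the separated molecules in the gas phase, always with the saddle point and the minima on both sides as optimised at B3LYP-D3(BJ)/def2-SVP, comes to 14.7 kcal/mol at B3LYP-D3(BJ)/def2-SVP, 14.9 kcal/mol at PBE0-D3(BJ)/def2-TZVP, 17.9 kcal/mol at ωB97M-V/def2-TZVP, 17.2 kcal/mol at ωB97X-D/def2-SVP and 21.9 kcal/mol at ωB97X-D/def2-TZVP.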